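Study notes on one step, drawn with its labels: `CC[C:2](=O)[N:5](C)/[CH:7]=[N:1]/c1ccncc1>>CC[C:2](=O)[N:1](c1ccncc1)/[CH:7]=[N:5]/C`.

On seeing the structures the forecaster pictured C2 bridging N5 and N1 at the transition state, with a tetrahedral-like acyl carbon. The step drawn here, read from left to right, is a 1,3-shift of an acyl group between the two nitrogens of an amidine. C2 is the carbonyl carbon of the propanoyl group. It sits on N5, which bears the methyl group, and ends up on N1, which bears the pyridyl ring. C7 carries one hydrogen and stays between the two nitrogens. On the drawing, C2-N1 forms and C2-N5 breaks, while N5-C7 rises to a double bond and C7-N1 drops to a single bond.

The forecaster reasoned that the bridge would be costly. It argued that the N5-C7-N1 angle would have to pinch. It thought the lone pair on N1 would have to reach C2 nearly in the plane of the amidine. The forecaster judged that N1 would be a weakened attacker through conjugation into the pyridyl ring. It also assumed that N5 would be reluctant to give up its acyl group. Both points should push the barrier upward. The forecaster expected the two ends of the step to lie close in energy. It reasoned that the product would lose the conjugation between the pyridyl ring and the amidine double bond. It concluded that the transition state would be central. C2-N1 should come out marginally longer than C2-N5, and both should be clearly stretched beyond a normal amide bond.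

Now the calculation, and the convention for these notes: unless something else is named, an energy here is an electronic energy at ωB97M-V/def2-TZVP on geometries from B3LYP-D3(BJ)/def2-SVP in the gas phase and a barrier is counted from the minimum at the reactant end of the path. The step costs a 36.9 kcal/mol barrier at ωB97M-V/def2-TZVP//B3LYP-D3(BJ)/def2-SVP in the gas phase, in electronic energy, above the minimum at the reactant end of the path. The blind forecast of 28.0 kcal/mol for the barrier in electronic energy above the minimum at the reactant end of the path at ωB97M-V/def2-TZVP//B3LYP-D3(BJ)/def2-SVP in the gas phase came out 8.9 kcal/mol too low.

The saddle point carries a single imaginary frequency of 305i cm-1. Within that mode, C2-N1 makes up 39% of the stretching of the two forming and breaking bonds in the imaginary mode, and C2-N5 makes up 61% of the stretching of the two forming and breaking bonds in the imaginary mode.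

One definition before going on: by bond order is meant the Wiberg bond order in the IAO basis, by charge the IAO charge, at B3LYP-D3(BJ)/def2-SVP. The optimised structure has C2-N1 with a bond order of 0.53 at the transition state and C2-N5 with a bond order of 0.52. Inside the amidine unit it has N5-C7 with a bond order of 1.53 and C7-N1 with a bond order of 1.36. Measured against the two ends, C2-N1 has covered 49% of the way to its product bond order, and C2-N5 has covered 52% of the way to its product bond order. On average the two forming and breaking bonds stand at 51% of their change in bond order, with a synchronicity of 0.97 at the transition state. On where the saddle point lies along the path, the blind forecast that the transition state would be central holds: the saddle point is central.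

Charges, each atom at both points. The acyl carbon has 0.43 e on C2 at the reactant end of the path and 0.45 e on C2 at the transition state. The methyl-bearing nitrogen has -0.15 e on N5 at the reactant end of the path and -0.22 e on N5 at the transition state. The pyridyl-bearing nitrogen has -0.32 e on N1 at the reactant end of the path and -0.23 e on N1 at the transition state.

Distances come next. The new bond finishes with C2-N1 measuring 1.43 Å at the product end of the path, and the saddle point has C2-N1 measuring 1.79 Å at the transition state. The forecast of 1.95 Å for C2-N1 came out 0.16 Å too long. The bond that breaks starts with C2-N5 measuring 1.42 Å at the reactant end of the path, and the saddle point has C2-N5 measuring 1.79 Å at the transition state. The forecast of 1.92 Å for C2-N5 came out 0.13 Å too long, which counts as a hit.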